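Start with the ring `O=[S@@:6]1[CH2:5][CH:1]=[CH:8][C@@H:2](C(F)F)[O:9]1`. Sulfur S6 carries an oxygen outside the ring and has two ring neighbours: the methylene carbon C5 and the ring oxygen O9. O9 is bonded to C2, and C2 bears the difluoromethyl group and one hydrogen. C2 is also bonded to C8, C8 is joined by a double bond to C1, and C1 is bonded to C5. The ring thus has six members: S6, C5, C1, C8, C2 and O9. The difluoromethyl group stands on a carbon that is next to the ring oxygen and to the double bond, while C5 carries two hydrogens besides its neighbours S6 and C1.

The step as drawn is `O=[S@@:6]1[CH2:5][CH:1]=[CH:8][C@@H:2](C(F)F)[O:9]1>>O=[S:6]=[O:9].FC(F)/[CH:2]=[CH:8]\[CH:1]=[CH2:5]`. The step drawn here, read from left to right, is a retro-hetero-Diels-Alder loss of sulfur dioxide from a sultine to a diene. Two bonds break, C5-S6 and C2-O9, and the ring is lost. S6 and O9 leave as part of sulfur dioxide, and O9-S6 rises to a double bond. What stays behind is a chain of four carbons in the order C5, C1, C8, C2, with the difluoromethyl group on C2. In that chain C1-C8 drops to a single bond, C5-C1 rises to a double bond and C8-C2 rises to a double bond.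

Following the path needs its terms. What follows is electronic energy at B3LYP-D3(BJ)/def2-SVP in the gas phase wherever nothing else is named, with each barrier counted from the minimum at the reactant end of the path. The bond orders are of Wiberg's kind, in the IAO basis and the charges are IAO charges. The atoms to look at are S6 and C5 on one side of the ring, C2 and O9 on the other. 1% into the stretch of the path in which the bonds change, the electronic energy at B3LYP-D3(BJ)/def2-SVP in the gas phase stands at 3.7 kcal/mol above the minimum at the reactant end of the path; C5-S6 is 1.91 Å long (bond order 0.79), C2-O9 is 1.45 Å long (0.91).

Where does the transition state lie? The transition state comes at 46% of the stretch of the path in which the bonds change. There the reacting atoms form a ring of six atoms, endo in shape.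

How high is the climb to it? The climb comes out as a 25.4 kcal/mol barrier in electronic energy above the minimum at the reactant end of the path at B3LYP-D3(BJ)/def2-SVP in the gas phase. Beside it stands a 32.1 kcal/mol barrier in electronic energy above the minimum at the reactant end of the path at ωB97M-V/def2-TZVP//B3LYP-D3(BJ)/def2-SVP in the gas phase.

How far have the two breaking bonds changed at the transition state? The two breaking bonds have made 59% of their change in bond order at the transition state, on average: by that measure (under 40% early, over 60% late) it is central; where it lies on the way, in per cent of the stretch, is another measure.

Do C5-S6 and C2-O9 change together or one after the other? Along the path C2-O9 and C5-S6 change together. The path has a single stage.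

The next point again takes in C5-S6 and C2-O9. 50% into the stretch of the path in which the bonds change, the electronic energy at B3LYP-D3(BJ)/def2-SVP in the gas phase stands at 25.2 kcal/mol above the minimum at the reactant end of the path; C5-S6 is 2.37 Å long (bond order 0.32), C2-O9 is 2.06 Å long (0.29). The point at 50% of that stretch is not the path's end: its energy stands 13.6 kcal/mol above the minimum at the product end of the path. The whole step carries a reaction energy of 11.6 kcal/mol in electronic energy between the minima at the two ends of the path at B3LYP-D3(BJ)/def2-SVP in the gas phase.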